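`CO[C@@H:4](C)[CH2:3][O:1][CH:6]=[O:2]>>CO[C:4](C)=[CH2:3].[O:1]=[CH:6][OH:2]`

`CC[C@@H:4](C)[CH2:3][O:1][CH:6]=[O:2]>>CC[C:4](C)=[CH2:3].[O:1]=[CH:6][OH:2]`

Taken from left to right as drawn, the one reaction is an ester pyrolysis (syn elimination of an acid from a carboxylic or carbonic ester) and so is the other.

One group separates the two structures: the 2-methoxypropyl member has a methoxy group on C4 where the 2-methylbutyl member has an ethyl group. On the left-hand side of each reaction stands one molecule, a formate ester, in which O1 links C3 to the formyl carbon C6 and H4 sits on C4. On the right-hand side stand two molecules, an alkene and formic acid. The right-hand side has the new bond H4-O2, while H4-C4 and C3-O1 are gone. C4-C3 rises to a double bond, O1-C6 rises to a double bond, and C6-O2 drops to a single bond. The changed group sits directly on C4, an atom whose bonds change: in the ester on the carbon that bears H4, in the alkene on a carbon of the double bond. Formic acid carries no part of it.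

The four numbers rest on the structures optimised at B3LYP-D3(BJ)/def2-SVP; the four reaction energies are electronic energies, computed for the gas phase; lower means further towards the negative; at 1.0 kcal/mol or less apart, two reaction energies are too close to call; one definition serves both members: right-hand side less left-hand side, taken between the separate, relaxed molecules of the two sides.

The reaction energies at B3LYP/def2-SVP are 9.0 kcal/mol (the 2-methoxypropyl member) and 13.9 kcal/mol (the 2-methylbutyl member): a difference of 4.9 kcal/mol, and the 2-methoxypropyl member lies lower.

The 2-methoxypropyl member has a reaction energy of 13.3 kcal/mol at B3LYP-D3(BJ)/def2-SVP, the 2-methylbutyl member one of 17.8 kcal/mol, so that the 2-methoxypropyl member lies 4.5 kcal/mol lower.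

Run the 2-methylbutyl member's reaction forwards and the 2-methoxypropyl member's backwards, on paper: the energy of that exchange is the 2-methylbutyl member's reaction energy less the 2-methoxypropyl member's.

On going from B3LYP/def2-SVP to B3LYP-D3(BJ)/def2-SVP the reaction energy of the 2-methoxypropyl member shifts by +4.3 kcal/mol, the one of the 2-methylbutyl member by +3.9 kcal/mol; the difference reads +4.9 kcal/mol at B3LYP/def2-SVP and +4.5 kcal/mol at B3LYP-D3(BJ)/def2-SVP and so changes by 0.4 kcal/mol.

In this class, where 156 pairs of 168 reactions are counted, 0.3 kcal/mol is the median size of a difference's change, 4.5 kcal/mol that of a reaction energy's shift; in eight pairs out of ten the change is 1.0 kcal/mol or less; of 85 pairs with a lower member at B3LYP/def2-SVP, that member is still the lower at B3LYP-D3(BJ)/def2-SVP in 77, the other one in none, and the call is too close in 8; this pair was itself counted.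

If the pair is a new one of this class, estimate the difference at B3LYP-D3(BJ)/def2-SVP by the one at B3LYP/def2-SVP; eight times out of ten the two lie within 1.0 kcal/mol; the ranking is kept in 77 of 85 ranked pairs; the 0.3 kcal/mol of a difference compares with 4.5 kcal/mol for a reaction energy on its own: at least double; the 1.0 kcal/mol reflects how the differences scatter, not how accurate either level is.

For this pair the rule is off by 0.4 kcal/mol, a miss within the 1.0 kcal/mol that covers eight pairs in ten; the 2-methoxypropyl member stays the lower member, at B3LYP/def2-SVP and at B3LYP-D3(BJ)/def2-SVP.

How often such an estimate holds was counted on some computed cases of the class; for further cases it may hold less often.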